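A hydrogen hopping from an oxygen to the atom right next door: that was what the forecaster pictured on seeing the two structures. The starting material is `COC/C(C)=N\O`, drawn with labels as `COC/[C:7](C)=[N:2]\[OH:3]`. The hydroxyl hydrogen H3 sits on O3, and O3 is joined to N2, which is double-bonded to C7. C7 also carries a methyl group and a methoxymethyl group. In the product, `COC[C+:7](C)[NH:2][O-:3]`, the former H3 stands on N2, O3 is written with a negative charge and C7 with a positive one. In the step O3-H3 breaks and N2-H3 forms.

The forecaster reasoned that no second molecule is at hand to carry the hydrogen across. It reasoned that H3 would have to bridge O3 and N2 while these two stay bonded to each other, in a tight arrangement of three atoms. To the forecaster such an arrangement should give poor overlap and a costly passage when set against a transfer relayed by another molecule. The groups on C7 were expected to help the positive charge only slightly. The forecaster thought that the product should lie above the starting material in energy, since H3 would leave a strong bond to oxygen for a nitrogen that would then bear positive charge next to an anionic oxygen. From that the forecaster concluded that the transition state should look like the product. It pictured H3 close to N2 with the bond to O3 stretched, yet its guessed distance to N2 was the longer of the two.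

Now to what the optimised structures say, starting with the geometry. In the starting material the calculation has O3-H3 measuring 0.97 Å at the reactant end of the path. At the top of the path the same bond appears as O3-H3 measuring 1.29 Å at the transition state. On this distance, the forecast of 1.25 Å for O3-H3 came out 0.04 Å too short, which counts as a hit. The new bond is the next thing to look at. The saddle point shows N2-H3 measuring 1.13 Å, and in the end the calculation arrives at N2-H3 measuring 1.04 Å at the product end of the path. For the nitrogen side, the blind forecast of 1.32 Å for N2-H3 at the transition state came out 0.19 Å too long.

The motion across the top is that of the hydrogen. The saddle point carries a single imaginary frequency of 1905i cm-1. Within that motion, of the stretching of the two forming and breaking bonds in the imaginary mode, O3-H3 makes up 74%, and of the stretching of the two forming and breaking bonds in the imaginary mode, N2-H3 makes up 26%.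

How far has the bonding changed at that point? A word on the bookkeeping comes in here: the charges are IAO charges and the bond orders are of Wiberg's kind, in the IAO basis, at B3LYP-D3(BJ)/def2-SVP. The analysis finds a bond order of 0.55 for N2-H3 at the transition state and a bond order of 0.28 for O3-H3. The neighbouring bond to carbon has a bond order of 1.69 for C7-N2. Counted as progress, N2-H3 has made 64% of its change in bond order, while O3-H3 has made 73% of its change in bond order. As a summary figure, on average the two forming and breaking bonds stand at 69% of their change in bond order. The path has a single stage. Regarding the position of the saddle point along the path: the blind forecast that the transition state would be late holds: this is a late transition state.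

The charges tell where the electrons sit during the hop. O3 begins with a charge of -0.43 e on O3 at the reactant end of the path and reaches a charge of -0.55 e on O3 at the transition state. For the nitrogen the analysis has a charge of -0.13 e on N2 at the reactant end of the path and then a charge of -0.05 e on N2 at the transition state. The moving hydrogen itself has a charge of 0.37 e on H3 at the reactant end of the path and a charge of 0.39 e on H3 at the transition state.

That leaves the energies, and a convention is needed for them: unless something else is named, an energy here is an electronic energy at ωB97M-V/def2-TZVP on geometries from B3LYP-D3(BJ)/def2-SVP in the gas phase, and a barrier is counted from the minimum at the reactant end of the path. Between starting material and product the calculation finds a 12.2 kcal/mol reaction energy in electronic energy between the minima at the two ends of the path at ωB97M-V/def2-TZVP//B3LYP-D3(BJ)/def2-SVP in the gas phase. The climb to the saddle point comes out as a barrier in electronic energy above the minimum at the reactant end of the path at ωB97M-V/def2-TZVP//B3LYP-D3(BJ)/def2-SVP in the gas phase that comes to 55.9 kcal/mol. The blind forecast of 58.0 kcal/mol for the barrier in electronic energy above the minimum at the reactant end of the path at ωB97M-V/def2-TZVP//B3LYP-D3(BJ)/def2-SVP in the gas phase came out 2.1 kcal/mol too high.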